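`COC/[CH:6]=[CH:5]/[CH2:1][O:2][C:4]#[N:7]>>COC[C@H:6]([CH:5]=[CH2:1])[N:7]=[C:4]=[O:2]`

`C/[CH:6]=[CH:5]/[CH2:1][O:2][C:4]#[N:7]>>C[C@@H:6]([CH:5]=[CH2:1])[N:7]=[C:4]=[O:2]`

Each of the two reactions drawn here, read from left to right, is a [3,3]-sigmatropic rearrangement of an allylic cyanate or thiocyanate to an isocyanate or isothiocyanate.

One change separates the two structures: the methoxymethyl member has a methoxymethyl group on C6, and the methyl member has a methyl group there. Everything else is shared. Each reactant is an allylic cyanate: the methylene carbon C1 carries O2, and O2 carries the cyano group of C4 and N7. C1 is bonded to C5, and C5 is double-bonded to C6. In both reactions N7-C6 forms and O2-C1 breaks. C5-C6 drops to a single bond, C1-C5 rises to a double bond, C4-O2 rises to a double bond, and N7-C4 drops from triple to double. At the transition state the reacting atoms form a ring of six atoms. The changed group sits directly on C6, an atom that gains a bond, and none of its own atoms takes part. Each product is an isocyanate: N7 now stands on C6, which also bears a vinyl group made of C5 and C1, plus the changed group.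

The geometries come from B3LYP-D3(BJ)/def2-SVP for both levels; which barrier is the lower is said only for gaps over 1.0 kcal/mol; every barrier below is an electronic energy in the gas phase; a barrier means, for both members, the height above the reactant at its lowest located minimum. For the methoxymethyl member the barrier at B3LYP-D3(BJ)/def2-SVP is 14.8 kcal/mol, for the methyl member it is 13.3 kcal/mol; between the two lies a gap of 1.5 kcal/mol, the methyl member being the lower. At ωB97M-V/def2-TZVP the barrier is 18.9 kcal/mol for the methoxymethyl member and 17.5 kcal/mol for the methyl member: the two lie 1.4 kcal/mol apart, and the methyl member has the lower barrier. The methoxymethyl member's barrier moves by +4.1 kcal/mol from B3LYP-D3(BJ)/def2-SVP to ωB97M-V/def2-TZVP, the methyl member's by +4.2 kcal/mol; the gap between the two, counted as the methyl member's barrier less the methoxymethyl member's, changes from -1.5 kcal/mol to -1.4 kcal/mol, by 0.1 kcal/mol. Among 209 counted pairs that 152 reactions of the class form, a barrier's move has a median size of 5.1 kcal/mol, a gap's move one of 0.7 kcal/mol, and eight of ten gaps move by no more than 1.5 kcal/mol; among the 143 pairs with a called gap at B3LYP-D3(BJ)/def2-SVP the order is the same at ωB97M-V/def2-TZVP for 128, the other way round for none and too close to call for 15; this pair is among those counted. If a further pair of this class is in question, take the gap at B3LYP-D3(BJ)/def2-SVP as the estimate of the gap at ωB97M-V/def2-TZVP, usually to within 1.5 kcal/mol; a barrier by itself moves by 5.1 kcal/mol in the median, at least twice as far as a gap (0.7 kcal/mol); these numbers are on the change of level alone, not on how true either level is. With 0.1 kcal/mol, the move of this pair's gap lies within the allowance of 1.5 kcal/mol; the order of the two holds, with the methyl member the lower at B3LYP-D3(BJ)/def2-SVP as at ωB97M-V/def2-TZVP.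

How often such an estimate holds was counted on some computed cases of the class; for further cases it may hold less often.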